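Look first at what stands on the reacting atoms. The diene `Br[c:8]1[cH:5][cH:2]o[cH:4]1` is a five-membered ring with one oxygen; C2 and C4 are the two carbons next to that oxygen, and the bromine sits on C8, the neighbour of C4. Its partner `[CH2:7]=[CH:1]C=O` carries an aldehyde group on C1, while C7 is a plain methylene end.

What has to happen? C2-C1 forms and C4-C7 forms. C5-C8 rises to a double bond, and C1-C7, C2-C5 and C4-C8 drop to single bonds. The product is the bridged bicycle `O=C[C@H]1C[C@H]2O[C@@H]1C=C2Br`. At the saddle point the reacting atoms make a ring of six, in the exo shape with the s-cis aldehyde.

What would you say with no computer at hand? The forecaster reasoned that the aldehyde group pulls electron density out of the alkene and so helps the addition. It thought that the bromine withdraws a little from the ring, so the barrier should go up somewhat against the parent ring. The forecaster argued that the ring gives up its cyclic stabilisation, so the reaction should release only a moderate amount of energy. The barrier was expected to be that of a sluggish but thermally accessible addition.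

Now you need an energy, and with it a convention: what follows is electronic energy at ωB97M-V/def2-TZVP on geometries from B3LYP-D3(BJ)/def2-SVP in the gas phase wherever nothing else is named, with each barrier counted from the separated molecules. For this saddle point the calculation finds a barrier of 17.8 kcal/mol in electronic energy above the separated molecules at ωB97M-V/def2-TZVP//B3LYP-D3(BJ)/def2-SVP in the gas phase. The blind forecast of 21.5 kcal/mol for the barrier in electronic energy above the separated molecules at ωB97M-V/def2-TZVP//B3LYP-D3(BJ)/def2-SVP in the gas phase was 3.7 kcal/mol too high. On the reaction energy, the blind forecast of -11.0 kcal/mol for the reaction energy in electronic energy between the separate, relaxed molecules of the two sides at ωB97M-V/def2-TZVP//B3LYP-D3(BJ)/def2-SVP in the gas phase was 3.8 kcal/mol too high.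

Is that the only number you can quote for this saddle point? Walk through the kinds of energy. To begin with, going from electronic energy to electronic energy with zero-point energy at B3LYP-D3(BJ)/def2-SVP in the gas phase raises the barrier, counted from the separated molecules, by 1.7 kcal/mol. As for enthalpy, going from electronic energy to enthalpy at B3LYP-D3(BJ)/def2-SVP in the gas phase moves the barrier, counted from the separated molecules, by 0.9 kcal/mol, which counts as about the same. With free energy you reach a barrier of 32.3 kcal/mol in free energy (harmonic, 1 atm) above the separated molecules at ωB97M-V/def2-TZVP//B3LYP-D3(BJ)/def2-SVP in the gas phase.

What is the treatment of low modes after Grimme? Each vibration's entropy is placed between that of a harmonic oscillator and that of a free rotor, closer to the rotor the softer the vibration, while zero-point energy and enthalpy stay harmonic. Treated in this way, the step has a barrier of 32.7 kcal/mol in free energy (low modes after Grimme, 1 atm) above the separated molecules at ωB97M-V/def2-TZVP//B3LYP-D3(BJ)/def2-SVP in the gas phase. Back with harmonic modes, the other standard state brings a barrier of 30.4 kcal/mol in free energy (harmonic, 1 M) above the separated molecules at ωB97M-V/def2-TZVP//B3LYP-D3(BJ)/def2-SVP in the gas phase.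

From where do you count? The two molecules can form a complex, and from there the computed value is a barrier of 19.6 kcal/mol in electronic energy above the complex of the two partners at ωB97M-V/def2-TZVP//B3LYP-D3(BJ)/def2-SVP in the gas phase. On the geometry level itself, counted from the complex of the two partners the barrier in electronic energy at B3LYP-D3(BJ)/def2-SVP in the gas phase is 3.7 kcal/mol higher than counted from the separated molecules. The depth of the complex is no sharp number here: in a double-zeta basis close partners borrow each other's basis functions, and that lowers both the complex and the transition state by a few kcal/mol against the separated molecules.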